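In `C[C:1]([CH3:3])=[C:2](C)[N-:5][N+:4]#[C:9]c1cccc(Cl)c1>>C[C:1](=[CH2:3])/[C:2](C)=[N:5]\[N:4]=[CH:9]\c1cccc(Cl)c1` one bond has to break, H3-C3, and one has to form, H3-C9. As drawn, from left to right, this step is a [1,6] shift of hydrogen from a methyl group, cis to the dipole on the far carbon of the vinyl group, to the nitrile carbon of an N-vinyl nitrile imine, giving an azine. This shift is one of two rival steps of this nitrile imine, and this calculation does not show it to beat the other, ring closure to a 4H-pyrazole.

The drawn structures show what lies between these two bonds. H3 sits on C3, a methyl carbon attached to C1. C1 carries a second methyl group and is double-bonded to C2, which bears a third methyl group and N5. N5 has a formal negative charge and is joined to N4, which has a formal positive charge and a triple bond to C9. C9 carries the chlorophenyl ring. H3 therefore has to travel from one end of this chain to the other, and the drawing in between is rewritten. C3-C1 rises to a double bond, C2-N5 rises to a double bond, and C1-C2 drops to a single bond. N4-C9 is drawn double in the product, where the formal charges on N4 and N5 are absent.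

This leaves several questions open. How long are the two bonds to H3 at the transition state, and how far has each come? How much of the rewriting of the chain has taken place there? What charge does H3 carry on its way?

The optimised structure has 1.41 Å for H3-C9 and 1.32 Å for H3-C3 at the transition state. For scale, the structures on either side have an H3-C3 distance of 1.11 Å at the reactant end of the path and an H3-C9 distance of 1.10 Å at the product end of the path. To measure progress in bonding, the charges are IAO charges and the bond orders are of Wiberg's kind, in the IAO basis, at B3LYP-D3(BJ)/def2-SVP. H3-C3 stands at 45% of its change in bond order at the transition state, and H3-C9 stands at 43% of its change in bond order. At the transition state, H3-C3 and H3-C9 are about equally far along, with a synchronicity of 0.98 at the transition state. The transition state is central, and along the path the bonds change in one stage.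

What of the chain between C3 and C9? On the carbon side, the calculation finds C3-C1 with a bond order of 1.27 at the transition state and C1-C2 with a bond order of 1.46. Toward C9, the computed structure carries C2-N5 with a bond order of 1.29, N5-N4 with a bond order of 1.39 and N4-C9 with a bond order of 1.90.

Does H3 itself carry charge away from C3? The computed structures have H3 with a charge of 0.13 e at the reactant end of the path and H3 with a charge of 0.12 e at the transition state.

How high is the climb, and where does the step end? Unless something else is named, barriers are counted from the minimum at the reactant end of the path and given in electronic energy with zero-point energy, in the gas phase, at B3LYP-D3(BJ)/def2-TZVP//B3LYP-D3(BJ)/def2-SVP. The calculation gives a 17.0 kcal/mol barrier in electronic energy with zero-point energy above the minimum at the reactant end of the path at B3LYP-D3(BJ)/def2-TZVP//B3LYP-D3(BJ)/def2-SVP in the gas phase. Does a polar medium shift that height? Going from the gas phase to a conductor-like polarizable continuum model of acetonitrile at B3LYP-D3(BJ)/def2-SVP, in electronic energy, moves the barrier, counted from the reactant at its lowest located minimum, by 0.5 kcal/mol: the two values count as about the same. The step ends with a reaction energy that comes to -26.3 kcal/mol in electronic energy with zero-point energy between the minima at the two ends of the path at B3LYP-D3(BJ)/def2-TZVP//B3LYP-D3(BJ)/def2-SVP in the gas phase.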